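`C=[C:8]([CH:2]=O)[CH:6]=O`

C6-H2, C2-H2, C8-C6 and C8-C2 are the bonds to be made, broken or changed in `C=[C:8]([CH:2]=O)[CH:6]=O>>C=[C:8]=[C:2]=O.O=[CH2:6]`. A carbon-hydrogen bond forms, a carbon-carbon bond breaks, a carbon-hydrogen bond breaks and a carbon-carbon single bond becomes a double bond: this step and the other members of its class, steps that start from one molecule, taken from two public data sets and computed anew, share this pattern of bonds. Membership goes by the changing bonds and by which of them share an atom, not by what else the molecule bears; the largest member has 10 non-hydrogen atoms. The reactant is a single open-chain dialdehyde with three carbon branches on one central carbon. That central carbon is C8. It carries a methylene end through a double bond and two formyl groups through single bonds. The carbon of one formyl group is C2, which bears a doubly bonded oxygen and the hydrogen H2. The carbon of the other formyl group is C6, which bears a doubly bonded oxygen and a hydrogen of its own. H2 passes from one formyl carbon to the other: C2-H2 breaks and C6-H2 forms. C8-C6 breaks in the same step. At the saddle point, C2, C8, C6 and H2 make up a ring of four reacting atoms. Two molecules come out of the step. In one of them, C6 bears its oxygen and two hydrogens: this is formaldehyde. In the other, C8-C2 has risen to a double bond, and C8 now stands between two double bonds, with C2 bearing its oxygen and no hydrogen: this is a ketene with a methylene end. Both barriers count from the minimum at the reactant end of the path, at B3LYP-D3(BJ)/def2-SVP, with geometries and harmonic frequencies of that level, as an ideal gas at 298.15 K and 1 atm; in this class one molecule passes through the saddle point. From electronic to Gibbs free energy a barrier adds three changes: zero-point energy, thermal enthalpy, and entropy times minus the temperature. This step has an electronic barrier of 72.3 kcal/mol; in free energy it stands at 68.0 kcal/mol: a correction of -4.3 kcal/mol. -0.1 kcal/mol is the entropy term by itself: translation and nearly all rotation of the single molecule carry through to the saddle point unchanged. The class is counted over 270 steps: their median correction is -3.1 kcal/mol, and four in five of them fall between -6.1 kcal/mol and -2.0 kcal/mol; the step told here lies inside that range. Taking 3.1 kcal/mol off the electronic barrier of each of these steps gave the one in free energy to within 3.0 kcal/mol in at least four cases in five: the margin to keep. Here: 69.2 kcal/mol with the median correction, 68.0 kcal/mol by the calculation: 1.2 kcal/mol apart, inside the margin.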